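Two bonds have to break in `O=C([C@H]1C[C@@H:9]2[C:8](=O)[O:7][C@H:6]1[CH:4]=[CH:2]2)C(F)(F)F>>O=[C:8]=[O:7].O=C([C@H]1C[CH:9]=[CH:2][CH:4]=[CH:6]1)C(F)(F)F`: C9-C8 and C6-O7. The step drawn here, read from left to right, is a retro-Diels-Alder loss of carbon dioxide from the bicyclic adduct of a 2-pyrone and an alkene. The reactant, `O=[C:8]1[O:7][C@H:6]2[CH:4]=[CH:2][C@@H:9]1C[C@@H]2C(=O)C(F)(F)F`, is a bicyclic lactone with eight ring atoms, and C9 and C6 are its bridgeheads, each bearing one hydrogen. Three bridges of two atoms each link these bridgeheads. C8 and O7 form the lactone bridge, with a carbonyl oxygen on C8. C2 and C4 form the alkene bridge, with C2 bonded to C9 and C4 bonded to C6. The third bridge is saturated: a methylene carbon on C9 and a methine carbon on C6, and that methine carbon bears the trifluoroacetyl group. The drawing marks no new bond between atoms that are apart on the reactant side. With C9-C8 and C6-O7 gone, the lactone bridge is a molecule of its own, carbon dioxide, `O=[C:8]=[O:7]`, made up of C8, O7 and the carbonyl oxygen; O7-C8 rises to a double bond. The other product, `O=C([C@@H]1[CH:6]=[CH:4][CH:2]=[CH:9]C1)C(F)(F)F`, is a six-membered carbocycle, a cyclohexadiene. In this ring C9-C2 rises to a double bond, C4-C6 rises to a double bond, and C2-C4 drops to a single bond. C9 and C6, stereocentres in the reactant, are alkene carbons in this product. In this class one molecule becomes two; the level is B3LYP-D3(BJ)/def2-SVP in the gas phase, for geometries and harmonic frequencies too; both reaction energies are taken between the separate, relaxed molecules of the two sides, the reactant side's energy being taken off the product side's; 298.15 K, every species an ideal gas at 1 atm. The electronic reaction energy of this step, -3.6 kcal/mol, becomes -18.9 kcal/mol in free energy: the correction amounts to -15.3 kcal/mol. -13.0 kcal/mol is the entropy term by itself: splitting one molecule into two trades vibration for translation and rotation; beside the entropy term stands -2.3 kcal/mol of zero-point energy and thermal enthalpy. Whatever the class, over 8,144 computed steps in which one molecule becomes two, the largest with 24 non-hydrogen atoms, the corrections have their median at -15.1 kcal/mol; -17.1 kcal/mol to -13.3 kcal/mol holds four in five; a step of an unknown class can go by this: take 15.1 kcal/mol off its electronic reaction energy, give or take 2.0 kcal/mol. That margin comes from the steps counted, most of which lose a small molecule, and does not hold for every class: many steps that split a molecule take off about 18 kcal/mol. Among 384 counted steps of this class the median correction is -15.2 kcal/mol; -15.6 kcal/mol to -14.8 kcal/mol holds four in five; the step told here stands inside that range. With the class known, take 15.2 kcal/mol off a further step's electronic reaction energy to get the one in free energy, with a margin of 0.4 kcal/mol (how far that range reaches from its median); such a margin covers the correction alone and says nothing of how accurate either reaction energy is. Here the rule by the count of molecules yields -18.7 kcal/mol and the calculation -18.9 kcal/mol: a gap of 0.2 kcal/mol, inside that rule's margin of 2.0 kcal/mol. By the class's rule the estimate is -3.6 kcal/mol less 15.2 kcal/mol, or -18.8 kcal/mol: a gap of 0.1 kcal/mol to the computed -18.9 kcal/mol, inside that rule's margin of 0.4 kcal/mol; of the two the class's rule lands nearer.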